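Start at the reactant end of the path, with every bond as drawn: `COc1ccccc1[C:2](=[S:1])[O:6][c:9]1ccccc1>>COc1ccccc1[C:2]([S:1][c:9]1ccccc1)=[O:6]`. Read the left side with care. C2 carries a benzene ring with a methoxy group beside the point of attachment, and that ring holds no bond that changes in the drawing. C2 also holds S1 by a double bond and O6 by a single bond. O6 in turn is joined to C9, a carbon of a second benzene ring. On the right side that second ring hangs on S1 through C9, and O6 is bonded to C2 alone. Both sides hold the same atoms, so nothing enters or leaves.

The step drawn here, read from left to right, is a 1,3 shift of an aryl group from oxygen to sulfur in O-aryl thiono compounds.

Take nothing on trust from the arrow; count what the drawing demands. At C9, the C9-S1 bond forms and the C9-O6 bond breaks. At C2, O6-C2 rises to a double bond and C2-S1 drops to a single bond. C2 keeps both O6 and S1 on either side of the arrow, so only the kind of bond to each differs. The drawing says what must change. It is silent on the cost, and a sceptic wants figures with their terms attached.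

One convention for those figures: unless the sentence names something else, read every energy as electronic energy at B3LYP-D3(BJ)/def2-SVP in the gas phase and every barrier as measured from the minimum at the reactant end of the path. One for the bonds as well: the bond orders are of Wiberg's kind, in the IAO basis. The path runs in one stage.

C9 is the atom to watch. How far does it stand from S1 and from O6 on the way up? 27% into the stretch of the path in which the bonds change, the electronic energy at B3LYP-D3(BJ)/def2-SVP in the gas phase stands at 29.6 kcal/mol above the minimum at the reactant end of the path; C9-S1 is 2.40 Å long (bond order 0.24), C9-O6 is 1.60 Å long (0.77).

Where is the top of that climb? The transition state is reached at 50% of the stretch of the path in which the bonds change.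

How high is it, then? The calculation finds a barrier of 37.8 kcal/mol at B3LYP-D3(BJ)/def2-SVP in the gas phase, in electronic energy, above the minimum at the reactant end of the path. A second method, on the same geometry, gives a barrier of 39.8 kcal/mol at ωB97M-V/def2-TZVP//B3LYP-D3(BJ)/def2-SVP in the gas phase, in electronic energy, above the minimum at the reactant end of the path.

Is that transition state early or late, judged by the bonds themselves? Early or late is judged here by the bond orders: on average the two forming and breaking bonds have come 53% of their way at the transition state (early under 40%, late over 60%), which makes it central; the place on the way, in per cent of the stretch, is a second measure.

How do C9-S1 and C9-O6 stand on the far side of the top? 77% into the stretch of the path in which the bonds change, the electronic energy at B3LYP-D3(BJ)/def2-SVP in the gas phase stands at 26.3 kcal/mol above the minimum at the reactant end of the path; C9-S1 is 2.10 Å long (bond order 0.85), C9-O6 is 2.08 Å long (0.13).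

The path goes on beyond the point at 77% of that stretch: the energy there is still 39.1 kcal/mol above the minimum at the product end of the path. The step as drawn has a -12.8 kcal/mol reaction energy at B3LYP-D3(BJ)/def2-SVP in the gas phase, in electronic energy, between the minima at the two ends of the path.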